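The bonds to make and break are there in the drawing: `c1(/[N:8]=[CH:6]\c2nc(SC)oc2)ccc(cc1)F.C1[CH:10]=[C:7]([N:1]2CCC[C@H]2[C:11](=O)[OH:3])CCC1>>C1/[C:7](=[N+:1]2\[C@@H](CCC2)[C:11]([O-:3])=O)[C@H:10]([C@H:6](c2nc(SC)oc2)[NH:8]c2ccc(F)cc2)CCC1`. C6-C10 forms, N8-H3 forms and H3-O3 breaks.

The drawing shows an addition of a proline enamine to an imine.

On the left H3 sits on O3, in the acid group of the cyclohexanone proline enamine; on the right it sits on N8, the nitrogen that carries the fluorophenyl ring. C6 is the imine carbon of the substrate, and C10 is the carbon of the enamine double bond that bears a hydrogen. C7-C10 falls to a single bond, N1-C7 becomes a double bond, and C6-N8 falls to a single bond. The product carries a positive charge on N1 and a negative charge on O3, both in the one molecule.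

Anyone planning this step asks first how high the barrier is. But which number is that? One saddle point can be quoted in several kinds of energy and from several zeros. How wide is the spread of those figures?

Throughout, barriers start from the separate molecules, as gas-phase electronic energy, unless noted. The source of structures and energies is OrbMol v2, which is a neural network potential. The step faces a barrier of 4.5 kcal/mol in electronic energy above the separate molecules. The barrier rests on a single starting conformer.

Now the kind of energy. The treatment of low modes after Grimme gives each vibration an entropy between that of a harmonic oscillator and that of a free rotor, closer to the rotor the softer the vibration, while zero-point energy and enthalpy stay harmonic. Free energy (low modes after Grimme, 1 atm and 298 K) instead of electronic energy raises the barrier counted from the separated molecules by 15.2 kcal/mol. The figure to quote here is a barrier of 19.7 kcal/mol in free energy above the isolated molecules.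

From where is the barrier counted: from the separated molecules, or from the two partners sitting together? From the complex of both partners the electronic barrier is 11.5 kcal/mol higher than from the separated molecules. The same saddle point stands at a barrier of 16.0 kcal/mol in electronic energy above the complex of the two partners. Its companion figure is a barrier of 16.6 kcal/mol in free energy above the partners' complex.

The step has a reaction energy that comes to -7.3 kcal/mol in electronic energy from the first minimum to the last (counted from the reactants' complex, not from the separated molecules). The potential was trained to match ωB97M-V/def2-TZVPD. The energy of the saddle point was lowered by three tenths of a kcal/mol, a shift fitted to DFT on steps of this kind. Electronic energies hold no zero-point energy, while a hydrogen moves in this step.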